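`N[CH2:7][N:8]=[CH2:4]`

Notes to self on the ring where the bonds change. At the saddle point the reacting atoms close a ring of five: H4, C4, N8, C7 and H7. Going round it, H4 sits on C4, C4 is joined to N8, N8 to C7, C7 carries H7, and the ring is closed by the contact between the two hydrogens.

The step in full is `N[CH2:7][N:8]=[CH2:4]>>N[CH:7]=[N+:8]=[CH-:4].[H][H]`. The reactant `[CH2:4]=[N:8][CH2:7]N` has a methylene end doubly bonded to N8, and N8 is singly bonded to C7, which also carries the amino group. C4-H4 breaks and C7-H7 breaks. H4-H7 forms, and that pair leaves as `[H][H]`. What stays is `[CH-:4]=[N+:8]=[CH:7]N`, drawn with a positive formal charge on N8 and a negative one on C4. In that drawing C7-N8 rises to a double bond. So two bonds to hydrogen are given up, one new bond is made, and the heavy-atom chain stays intact.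

What is open: how high is the barrier, and how much does that number move when the level of theory changes? For my own bookkeeping: unless something else is named, an energy here is an electronic energy at B3LYP-D3(BJ)/def2-SVP in the gas phase, and a barrier is counted from the minimum at the reactant end of the path. The saddle point and the minima on both sides were optimised at B3LYP-D3(BJ)/def2-SVP; every other level is a single point on those geometries.

Starting with the geometry's own level, the calculation gives a barrier in electronic energy above the minimum at the reactant end of the path at B3LYP-D3(BJ)/def2-SVP in the gas phase that comes to 62.4 kcal/mol. For the step as a whole it gives a 50.7 kcal/mol reaction energy in electronic energy between the minima at the two ends of the path at B3LYP-D3(BJ)/def2-SVP in the gas phase.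

Next, the level whose name differs only in the missing correction term. The calculation gives a barrier in electronic energy above the minimum at the reactant end of the path at B3LYP/def2-SVP//B3LYP-D3(BJ)/def2-SVP in the gas phase that comes to 63.6 kcal/mol. Against the starting number, in electronic energy in the gas phase, the change from B3LYP-D3(BJ)/def2-SVP to B3LYP/def2-SVP//B3LYP-D3(BJ)/def2-SVP raises the barrier, counted from the minimum at the reactant end of the path, by 1.2 kcal/mol. The reaction energy comes out as a 50.4 kcal/mol reaction energy in electronic energy between the minima at the two ends of the path at B3LYP/def2-SVP//B3LYP-D3(BJ)/def2-SVP in the gas phase.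

Then the two levels with the other basis set, one after another. For the climb the calculation gives a barrier in electronic energy above the minimum at the reactant end of the path at M06-2X/def2-TZVP//B3LYP-D3(BJ)/def2-SVP in the gas phase that comes to 71.6 kcal/mol. Here, in electronic energy in the gas phase, the change from B3LYP-D3(BJ)/def2-SVP to M06-2X/def2-TZVP//B3LYP-D3(BJ)/def2-SVP raises the barrier, counted from the minimum at the reactant end of the path, by 9.2 kcal/mol. Alongside stands a 55.0 kcal/mol reaction energy in electronic energy between the minima at the two ends of the path at M06-2X/def2-TZVP//B3LYP-D3(BJ)/def2-SVP in the gas phase.

The remaining level gives a barrier in electronic energy above the minimum at the reactant end of the path at ωB97M-V/def2-TZVP//B3LYP-D3(BJ)/def2-SVP in the gas phase that comes to 70.9 kcal/mol. With it comes a 56.7 kcal/mol reaction energy in electronic energy between the minima at the two ends of the path at ωB97M-V/def2-TZVP//B3LYP-D3(BJ)/def2-SVP in the gas phase. As for the shift, in electronic energy in the gas phase, the change from B3LYP-D3(BJ)/def2-SVP to ωB97M-V/def2-TZVP//B3LYP-D3(BJ)/def2-SVP raises the barrier, counted from the minimum at the reactant end of the path, by 8.5 kcal/mol.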